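Which groups sit on or next to the reacting atoms of `O=[C:8]=[CH2:5].C1C[CH:3]=[CH:2]O1>>O=[C:8]1[CH2:5][C@H:2]2OCC[C@@H:3]12`? On the left stand two molecules. The ketene has two reacting carbons joined by a double bond: C8 carries a doubly bonded oxygen, and C5 is a methylene end with two hydrogens. The second molecule is a ring of five atoms: one oxygen, two methylene groups and the alkene carbons C2 and C3. Each alkene carbon carries one hydrogen. C2 is bonded directly to the ring oxygen, and C3 is bonded to a ring methylene. The second methylene links that one to the oxygen. The alkene carries no substituent outside the ring.

The step drawn here, read from left to right, is a [2+2] cycloaddition of a ketene with an alkene to a cyclobutanone.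

Which atoms of the ketene become bonded to which atoms of the alkene? The methylene end C5 bonds to C2, the carbon that bears the ring oxygen: C5-C2 is a new bond. The ketene carbon C8 bonds to C3: C8-C3 is the other new bond. Two bonds form, and none breaks.

What becomes of the two double bonds between the reacting atoms? C5-C8 drops to a single bond. C3-C2 drops to a single bond. The double bond from C8 to its oxygen remains as drawn, and every hydrogen stays on its carbon.

What is new in the product? A ring of four carbons, C8, C5, C2 and C3, now shares the C3-C2 bond with the ring of five atoms. C8 is a ketone carbon bonded to C5 and C3, and C5 is a ring methylene. C2 bears the ring oxygen and one hydrogen, C3 a ring methylene and one hydrogen, and both are drawn as stereocentres.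

Counted from the separated molecules; in this class two molecules meet at the saddle point; all at B3LYP-D3(BJ)/def2-SVP, geometries and harmonic frequencies too, as ideal gases at 298.15 K and 1 atm each. From electronic to Gibbs free energy a barrier adds three changes: zero-point energy, thermal enthalpy, and entropy times minus the temperature. The barrier goes from 9.9 kcal/mol in electronic energy to 25.3 kcal/mol in free energy: by +15.4 kcal/mol. By itself the entropy term is +13.7 kcal/mol: two molecules that moved freely are one unit at the saddle point, and that motion is now vibration. Over 86 counted reactions of the class: a median of +14.1 kcal/mol, +12.9 kcal/mol to +14.9 kcal/mol for four in five; here it lies over that range. A margin of 1.2 kcal/mol around the electronic barrier plus 14.1 kcal/mol took in at least four in five of these reactions: keep it for a further reaction. This reaction's own sum, 24.0 kcal/mol, misses the computed 25.3 kcal/mol by 1.3 kcal/mol: outside the margin.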